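A: Read `COC(=O)[C:8]1=[C:3](F)[C@H:1]2O[C@@H:5]1[CH:2]=[CH:9]2>>COC(=O)[c:8]1[c:3](F)[cH:1]o[cH:5]1.[CH:9]#[CH:2]` from the left. The ester group sits on C8 and fluorine on C3, and these two carbons share a double bond. C1 and C5 each carry hydrogen, and the bridging oxygen joins them. C2 and C9 share the second double bond and carry only hydrogen. Three rings are drawn: two five-membered ones through the oxygen and one six-membered carbon ring.

B: What has to change?

A: Two bonds break, C1-C9 and C5-C2. C2 and C9 leave as `C#C`. The oxygen stays in its ring with C1, C3, C8 and C5, and that ring ends up as `COC(=O)c1cocc1F`.

A: The step drawn here, read from left to right, is a retro-Diels-Alder loss of an alkyne from a 7-oxanorbornadiene to a furan.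

B: How high is the saddle point, then? And which number do I call the barrier: what kind of energy, counted from where?

A: Take one convention to begin with: energies are given in electronic energy at ωB97M-V/def2-TZVP//B3LYP-D3(BJ)/def2-SVP in the gas phase, unless something else is named, and a barrier is counted from the reactant at its lowest located minimum. The saddle point stands at a barrier of 43.6 kcal/mol in electronic energy above the reactant at its lowest located minimum at ωB97M-V/def2-TZVP//B3LYP-D3(BJ)/def2-SVP in the gas phase.

B: Now bring in the zero-point energy. Where does the saddle point stand?

A: The calculation places it at a barrier of 40.2 kcal/mol in electronic energy with zero-point energy above the reactant at its lowest located minimum at ωB97M-V/def2-TZVP//B3LYP-D3(BJ)/def2-SVP in the gas phase.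

B: And the next kind, enthalpy?

A: Here the saddle point has a barrier of 40.8 kcal/mol in enthalpy above the reactant at its lowest located minimum at ωB97M-V/def2-TZVP//B3LYP-D3(BJ)/def2-SVP in the gas phase.

B: What is the next kind, and what exactly does it measure?

A: The free energy of activation is the Gibbs energy difference between the saddle point and the starting minimum, the quantity that enters a rate constant. For this step we get a barrier of 39.7 kcal/mol in free energy (harmonic, 1 atm) above the reactant at its lowest located minimum at ωB97M-V/def2-TZVP//B3LYP-D3(BJ)/def2-SVP in the gas phase.

B: How big is the step from the bare energy to that one?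

A: Going from electronic energy to free energy (harmonic, 1 atm) at B3LYP-D3(BJ)/def2-SVP in the gas phase lowers the barrier, counted from the reactant at its lowest located minimum, by 3.9 kcal/mol.

B: What if the low modes are handled another way?

A: That treatment gives a barrier of 39.7 kcal/mol in free energy (low modes after Grimme, 1 atm) above the reactant at its lowest located minimum at ωB97M-V/def2-TZVP//B3LYP-D3(BJ)/def2-SVP in the gas phase.

B: And the other standard state?

A: The saddle point stands at a barrier of 39.7 kcal/mol in free energy (harmonic, 1 M) above the reactant at its lowest located minimum at ωB97M-V/def2-TZVP//B3LYP-D3(BJ)/def2-SVP in the gas phase. The remaining combination gives a barrier of 39.7 kcal/mol in free energy (low modes after Grimme, 1 M) above the reactant at its lowest located minimum at ωB97M-V/def2-TZVP//B3LYP-D3(BJ)/def2-SVP in the gas phase.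

B: Now the starting point. What of the minimum at the reactant end of the path?

A: That minimum carries a barrier of 43.6 kcal/mol in electronic energy above the minimum at the reactant end of the path at ωB97M-V/def2-TZVP//B3LYP-D3(BJ)/def2-SVP in the gas phase.

B: Where does the step lead?

A: The step has a 12.4 kcal/mol reaction energy in electronic energy between the minima at the two ends of the path at B3LYP-D3(BJ)/def2-SVP in the gas phase. The path has a 16.1 kcal/mol reaction energy in electronic energy between the minima at the two ends of the path at ωB97M-V/def2-TZVP//B3LYP-D3(BJ)/def2-SVP in the gas phase.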